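Which bonds have to be made and broken in `CO[B:5](OC)[CH2:7][CH:1]=[CH2:4].c1coc([CH:6]=[O:3])n1>>CO[B:5](OC)[O:3][C@H:6](c1ncco1)[CH2:4][CH:1]=[CH2:7]`?

The step drawn here, read from left to right, is an allylboration of an aldehyde.

Two bonds form: C4-C6, which joins a carbon of one molecule to a carbon of the other, and B5-O3, which joins boron to the aldehyde oxygen. One bond breaks: C7-B5, the link between boron and its allyl chain. Three further bonds change as drawn: C4-C1 drops to a single bond, C1-C7 rises to a double bond, and O3-C6 drops to a single bond.

What are the two molecules? The boron compound is dimethyl allylboronate. Its boron, B5, bears two methoxy groups and the methylene carbon C7. C7 is joined to C1, and C1 is doubly bonded to the terminal methylene carbon C4. The other molecule is an aldehyde on an oxazole ring. Its five-membered ring holds one oxygen, one nitrogen and three carbons, and the ring carbon between oxygen and nitrogen bears the aldehyde group, with C6 doubly bonded to O3.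

What else sits at the reacting atoms? C6 bears a hydrogen and the oxazole ring, C1 bears one hydrogen, and C4 and C7 each bear two. The two methoxy groups stay on B5.

Which ring do the reacting atoms make at the saddle point? B5, O3, C6, C4, C1 and C7 form a ring of six atoms, a chair.

What is new in the product? C6 is a stereocentre, drawn as one configuration, and bears O3 and C4 beside its hydrogen and the oxazole ring. B5 bears three oxygens. C7 is the terminal methylene of the new double bond.

Geometries from B3LYP-D3(BJ)/def2-SVP; on them electronic energies in the gas phase, barriers from the complex of the two partners. Counted from the separated molecules this step's barrier at B3LYP-D3(BJ)/def2-SVP is negative, -1.7 kcal/mol: the two first bind to a complex 9.6 kcal/mol below them, and the saddle point still lies below where they started; so the barriers here count from that complex. One caution: in a basis of this size each partner borrows the other's basis functions once the two are close, which lowers the complex and the transition state by a few kcal/mol against the separated molecules (basis-set superposition).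

+2.8 kcal/mol: by so much this step's barrier moves from B3LYP-D3(BJ)/def2-SVP, 7.9 kcal/mol, to B3LYP-D3(BJ)/def2-TZVP, 10.7 kcal/mol. In its class, 112 steps computed alike, the same change comes to +3.2 kcal/mol in the median and to between +2.5 kcal/mol and +3.6 kcal/mol in eight of ten: this step lies inside that span. In eight of ten or more of these steps the class's median, added to the barrier at B3LYP-D3(BJ)/def2-SVP, gave the barrier at B3LYP-D3(BJ)/def2-TZVP to within 0.7 kcal/mol: on a next step of the class computed alike allow for that much. On this step itself 7.9 kcal/mol with the median added gives 11.1 kcal/mol, 0.4 kcal/mol from the 10.7 kcal/mol at B3LYP-D3(BJ)/def2-TZVP: within that allowance; without the median added the miss is 2.8 kcal/mol; this step is itself among the 112 steps counted.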